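The forecaster pictured a single ring closure in which a four-carbon unit bearing bromine adds across the ring double bond of an unsaturated lactone. The structures themselves say what has to happen. The reaction is `Br[C:8]([CH:1]=[CH2:5])=[CH2:3].O=C1OC[CH:9]=[CH:7]1>>O=C1OC[C@H:9]2[CH2:5][CH:1]=[C:8](Br)[CH2:3][C@@H:7]12`, and partner A is `[CH2:5]=[CH:1][C:8](=[CH2:3])Br`, which bears C1, C3, C5 and C8, and partner B is `O=C1[CH:7]=[CH:9]CO1`, which bears C7 and C9. Two bonds form, C5-C9 and C3-C7. In the drawn product C5-C1 drops to a single bond, C8-C3 drops to a single bond and C9-C7 drops to a single bond, while C1-C8 rises to a double bond. The reacting atoms form a ring of six atoms at the saddle point, and the arrangement treated is the exo one.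

Which end of the lactone's double bond would bind harder? The forecaster reasoned that the carbonyl group pulls electron density out of the neighbouring double bond, most of all from C9. It thought that the bromine on C8 polarises its own carbon chain only slightly, so that C3 and C5 should differ little in reactivity. The forecaster concluded that C5-C9 would be the shorter of the two new contacts at the saddle point and that C3-C7 would be the longer one.

How high would the climb be? The forecaster judged the bromine-bearing partner to be less reactive than an alkyl-substituted one and judged the lactone to be a moderately activated counterpart. It expected a barrier somewhat under that of the unsubstituted parent cycloaddition.

Where on the path would the saddle point lie? The forecaster expected it to be central, with both forming bonds in the usual range for a closure of this kind.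

Now the geometry of the optimised saddle point, beginning at the carbon that stands beta to the carbonyl group. The calculation finds C5-C9 measuring 2.21 Å at the transition state. For this contact, the forecast of 2.16 Å for C5-C9 is 0.05 Å shorter than the calculated value and counts as a hit.

The other contact joins the methylene end next to the bromine-bearing carbon with the carbon alpha to the carbonyl group. The optimised structure has C3-C7 measuring 2.29 Å. The forecast of 2.32 Å for C3-C7 is 0.03 Å longer than the calculated value and counts as a hit.

What moves when the system crosses the top? The saddle point carries a single imaginary frequency of 488i cm-1, and within that motion C5-C9 makes up 56% of the stretching of the two forming bonds in the imaginary mode. As for the number of stages, the path has a single stage.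

The next question is how high the top lies, and that needs a convention for the energies: the level is ωB97M-V/def2-TZVP//B3LYP-D3(BJ)/def2-SVP in the gas phase and the energies are given in electronic energy, unless something else is named; a barrier is counted from the separated molecules. The climb comes out as a 20.6 kcal/mol barrier in electronic energy above the separated molecules at ωB97M-V/def2-TZVP//B3LYP-D3(BJ)/def2-SVP in the gas phase. On the height of the climb, the blind forecast of 19.5 kcal/mol for the barrier in electronic energy above the separated molecules at ωB97M-V/def2-TZVP//B3LYP-D3(BJ)/def2-SVP in the gas phase lies 1.1 kcal/mol under the calculated value and counts as a hit. Beyond the top, the computed balance of the whole step is a reaction energy of -44.8 kcal/mol in electronic energy between the separate, relaxed molecules of the two sides at ωB97M-V/def2-TZVP//B3LYP-D3(BJ)/def2-SVP in the gas phase.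

What remains is how far the bonding has come at the top. A word on the quantities used for this: charges are IAO charges and bond orders are Wiberg bond orders in the IAO basis, at B3LYP-D3(BJ)/def2-SVP. The two new contacts show a bond order of 0.37 for C5-C9 at the transition state and a bond order of 0.32 for C3-C7. Inside partner A the calculation gives a bond order of 1.52 for C5-C1, a bond order of 1.52 for C8-C3 and a bond order of 1.34 for C1-C8. The double bond of partner B shows a bond order of 1.46 for C9-C7. Counted as progress, on average the two forming bonds stand at 34% of their change in bond order. Regarding the place of the saddle point on the path, the blind forecast that the transition state would be central does not hold: the transition state is early.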